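Which groups sit on or next to the reacting atoms of `CO[C:4]([O:1][CH2:6][C:5](c1ccccn1)=[CH2:8])=[S:9]>>CO[C:4](=[O:1])[S:9][CH2:8][C:5](c1ccccn1)=[CH2:6]`? As drawn, from left to right, this step is a [3,3] rearrangement of an O-allylic thiono compound to the S-allylic thiolo compound, drawn as one step.

In the reactant `[CH2:8]=[C:5]([CH2:6][O:1][C:4](=[S:9])OC)c1ccccn1`, C4 carries a methoxy group, a double bond to S9 and a single bond to O1. O1 is bonded to the methylene carbon C6, and C6 is bonded to C5. C5 carries a pyridine ring, joined through the ring carbon next to the nitrogen, and a double bond to the terminal methylene carbon C8. The pyridine nitrogen stands two bonds from C5.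

Which bonds change on the way to the product `[CH2:6]=[C:5]([CH2:8][S:9][C:4](=[O:1])OC)c1ccccn1`? S9-C8 forms and O1-C6 breaks. C4-O1 rises to a double bond, and S9-C4 drops to a single bond. C6-C5 rises to a double bond, and C5-C8 drops to a single bond.

What surrounds these atoms in the product? S9 stands between C4 and C8, C8 is a methylene carbon bonded to C5, and C6 is the terminal methylene carbon.

Every barrier here is an electronic energy at B3LYP-D3(BJ)/def2-SVP; the structures are the gas-phase ones throughout, and a solvent model is laid on them in single-point calculations; a barrier is counted from the reactant at its lowest located minimum. The barrier of this step is 23.9 kcal/mol in the gas phase, 23.1 kcal/mol in a conductor-like polarizable continuum model of acetonitrile, a shift of -0.8 kcal/mol with the change of medium. In the class as counted, 367 steps, the barrier shifts by a median of -1.6 kcal/mol, in eight of ten steps by -2.5 kcal/mol to -0.5 kcal/mol; this step is one of the counted; it lies within that span. When a further step of the class is taken up, take 1.6 kcal/mol off its barrier in the gas phase to estimate the one in the conductor-like model of acetonitrile, plus or minus 1.1 kcal/mol (so far does the span reach from its median); the margin is on the shift alone, not on how true the continuum model is; the margin of this class is larger than half of its median shift (1.1 kcal/mol against 1.6 kcal/mol): in eight of ten counted steps the barrier shifts the same way, by -2.5 kcal/mol at one end and -0.5 kcal/mol at the other. This step's barrier by the rule is 23.9 kcal/mol less 1.6 kcal/mol, which is 22.3 kcal/mol, while the conductor-like model of acetonitrile gives 23.1 kcal/mol, and that leaves 0.8 kcal/mol, inside the margin; the barrier in the gas phase, left as it is, lies just as far from the value computed in the conductor-like model of acetonitrile, 0.8 kcal/mol.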